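`COC(=O)C[N+:9](=[CH2:7])[O-:3].CC[C:4](C)=[CH2:6]`

Today we change one position and leave everything else alone: the group on N9. Four groups are tried there: (methoxycarbonyl)methyl, allyl, ethyl and cyclopropyl. Here are the four starting molecules: `C=[N+]([O-])CC(=O)OC`, `C=CC[N+](=C)[O-]`, `C=[N+]([O-])CC` and `C=[N+]([O-])C1CC1`. Each of them reacts with the same partner, `C=C(C)CC`.

What do all four reactions share? Look at the drawn reaction for the (methoxycarbonyl)methyl member: `COC(=O)C[N+:9](=[CH2:7])[O-:3].CC[C:4](C)=[CH2:6]>>CC[C@:4]1(C)[CH2:7][N:9](CC(=O)OC)[O:3][CH2:6]1`. Read the left side with care. N9 carries the formal positive charge and O3 the formal negative charge, and N9 is joined to the methylene end C7 by a double bond. In the partner, C4 bears a methyl and an ethyl group, and C6 is a methylene end, with a double bond between them.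

Now read across the arrow. Two bonds form: C7-C4 and O3-C6. C7-N9 drops to a single bond, and so does C4-C6. Neither N9 nor O3 carries a formal charge on the right. The product, `CC[C@@:4]1(C)[CH2:6][O:3][N:9](CC(=O)OC)[CH2:7]1`, has a ring of five atoms: N9, C7, C4, C6 and O3. C4 ends up with four carbon neighbours, and C6 sits between C4 and O3. The other three members draw exactly the same way, and in each of them the reacting atoms form a ring of five atoms at the transition state.

Where does the varied group sit relative to all this? It hangs on N9, the atom between C7 and O3, and it stays outside the new ring. Neither new bond touches it. Its own bonds are drawn alike on both sides of the arrow, so any effect on the reaction comes from one atom away from the reacting ends.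

You can sort the groups by reading them outward from N9. In the (methoxycarbonyl)methyl, allyl and ethyl groups, the atom on N9 is a methylene carbon. In the cyclopropyl group, that atom belongs to a ring of three carbons. Go one atom out and a second division appears. The (methoxycarbonyl)methyl group has the ester carbonyl there, and the allyl group has a carbon-carbon double bond. The ethyl and cyclopropyl groups have single bonds alone.

So here are your questions. How high is the barrier for each group? How wide is the spread across the four? And which other quantity changes from member to member along with the barrier?

You need a convention for energies at this point: unless something else is named, an energy here is an electronic energy at ωB97M-V/def2-TZVP on geometries from B3LYP-D3(BJ)/def2-SVP in the gas phase and a barrier is counted from the separated molecules.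

Start with the two groups that have a double bond at the second atom out from N9: the barrier in electronic energy above the separated molecules at ωB97M-V/def2-TZVP//B3LYP-D3(BJ)/def2-SVP in the gas phase for the (methoxycarbonyl)methyl member, 17.1 kcal/mol, and that for the allyl member, 16.6 kcal/mol, are about the same. The two groups with single bonds alone come next: the barrier in electronic energy above the separated molecules at ωB97M-V/def2-TZVP//B3LYP-D3(BJ)/def2-SVP in the gas phase for the ethyl member, 17.1 kcal/mol, and that for the cyclopropyl member, 17.7 kcal/mol, are about the same.

How wide is the whole spread? The calculation finds a range of 1.1 kcal/mol between the lowest and the highest value of the barrier in electronic energy above the separated molecules at ωB97M-V/def2-TZVP//B3LYP-D3(BJ)/def2-SVP in the gas phase in the series. Beside it stands a range of 2.3 kcal/mol between the lowest and the highest value of the barrier in electronic energy above the separated molecules at B3LYP-D3(BJ)/def2-SVP in the gas phase in the series.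

Now take one other quantity at a time, beginning with the reaction energy. The calculation gives a reaction energy of -34.8 kcal/mol in electronic energy between the separate, relaxed molecules of the two sides at ωB97M-V/def2-TZVP//B3LYP-D3(BJ)/def2-SVP in the gas phase for the (methoxycarbonyl)methyl member. Beside it stands a reaction energy of -32.1 kcal/mol in electronic energy between the separate, relaxed molecules of the two sides at ωB97M-V/def2-TZVP//B3LYP-D3(BJ)/def2-SVP in the gas phase for the allyl member. Next comes a reaction energy of -30.5 kcal/mol in electronic energy between the separate, relaxed molecules of the two sides at ωB97M-V/def2-TZVP//B3LYP-D3(BJ)/def2-SVP in the gas phase for the ethyl member. Then there is a reaction energy of -31.1 kcal/mol in electronic energy between the separate, relaxed molecules of the two sides at ωB97M-V/def2-TZVP//B3LYP-D3(BJ)/def2-SVP in the gas phase for the cyclopropyl member.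

What about the geometry of the saddle point? How long are the two new bonds there? The optimised structures have lengths of 2.13 Å for C7-C4 and 2.13 Å for O3-C6 at the transition state of the (methoxycarbonyl)methyl member, and lengths of 2.15 Å for C7-C4 and 2.12 Å for O3-C6 at the transition state of the allyl member. The remaining two have lengths of 2.15 Å for C7-C4 and 2.12 Å for O3-C6 at the transition state of the ethyl member, and lengths of 2.11 Å for C7-C4 and 2.12 Å for O3-C6 at the transition state of the cyclopropyl member.

A length tells you the distance, but how far has each bond come on its way to the product? For that you need one more convention: by bond order is meant the Wiberg bond order in the IAO basis, by charge the IAO charge, at B3LYP-D3(BJ)/def2-SVP.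

Go through the members in turn. C7-C4 has made 42% of its change in bond order at the transition state of the (methoxycarbonyl)methyl member, and O3-C6 has made 37% of its change in bond order. C7-C4 has made 42% of its change in bond order at the transition state of the allyl member, and O3-C6 has made 38% of its change in bond order. C7-C4 has made 42% of its change in bond order at the transition state of the ethyl member, and O3-C6 has made 38% of its change in bond order. C7-C4 has made 45% of its change in bond order at the transition state of the cyclopropyl member, and O3-C6 has made 39% of its change in bond order.

What does the charge do on the atom that carried the formal negative charge? For O3, the members stand at -0.44 e on O3 at the transition state of the (methoxycarbonyl)methyl member, and -0.43 e on O3 at the transition state of the allyl member. The other two stand at -0.43 e on O3 at the transition state of the ethyl member, and -0.43 e on O3 at the transition state of the cyclopropyl member.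

Where on the path does each saddle point lie? For the two groups with a double bond at the second atom, the transition state of the (methoxycarbonyl)methyl member is early, and the transition state of the allyl member is early. For the two groups with single bonds alone, the transition state of the ethyl member is central, and the transition state of the cyclopropyl member is central.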